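`O=C(C(F)(F)F)[C:7]#[N+:5][S-:6].C[C:2](C)=[N:8]C1CC1`

Two methyl groups sit on C2 of `C[C:2](C)=[N:8]C1CC1`, and C2 carries no hydrogen. N8, the other end of the double bond, bears a cyclopropyl ring. In `O=C([C:7]#[N+:5][S-:6])C(F)(F)F`, C7 bears a carbonyl group, and that carbonyl carbon in turn carries a trifluoromethyl group. From C7 the chain runs through N5, which holds a formal positive charge, to S6, which holds a formal negative charge. The change as drawn is `O=C(C(F)(F)F)[C:7]#[N+:5][S-:6].C[C:2](C)=[N:8]C1CC1>>C[C:2]1(C)[C:7](C(=O)C(F)(F)F)=[N:5][S:6][N:8]1C1CC1`. The step drawn here, read from left to right, is a 1,3-dipolar cycloaddition of a nitrile sulfide to an imine. This way round is one of two ways in which these two partners could add; calculation alone does not settle which way such partners take in an experiment.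

Two bonds form, C7-C2 and S6-N8. C2-N8 drops to a single bond, and C7-N5, drawn triple on the left, stands double on the right. Reading round the new ring gives C2, C7, N5, S6 and N8. The ring in `C[C:2]1(C)[C:7](C(=O)C(F)(F)F)=[N:5][S:6][N:8]1C1CC1` has five members. The carbonyl group stays on C7, the two methyl groups stay on C2, and the cyclopropyl ring stays on N8.

Numbers now come in, and their terms need fixing. Unless something else is named, an energy here is an electronic energy at B3LYP-D3(BJ)/def2-SVP in the gas phase and a barrier is counted from the complex of the two partners. Bond orders are Wiberg bond orders in the IAO basis. How far apart do C7 and C2 stand, and S6 and N8, at the opening of the stretch in which the bonds change? Once 2% of the stretch of the path in which the bonds change lies behind, the electronic energy at B3LYP-D3(BJ)/def2-SVP in the gas phase has come to 14.9 kcal/mol above the complex of the two partners; C7-C2 measures 2.54 Å (bond order 0.06), S6-N8 measures 2.86 Å (0.05).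

Where does the transition state lie? The transition state comes at 33% of the stretch of the path in which the bonds change.

What do C7-C2 and S6-N8 measure at that saddle point? Once 33% of the stretch of the path in which the bonds change lies behind, the electronic energy at B3LYP-D3(BJ)/def2-SVP in the gas phase has come to 20.9 kcal/mol above the complex of the two partners; C7-C2 measures 2.13 Å (bond order 0.34), S6-N8 measures 2.62 Å (0.25).

How high is the saddle point above the complex? The calculation finds a 20.9 kcal/mol barrier at B3LYP-D3(BJ)/def2-SVP in the gas phase, in electronic energy, above the complex of the two partners. Beside it stands a 22.1 kcal/mol barrier at ωB97M-V/def2-TZVP//B3LYP-D3(BJ)/def2-SVP in the gas phase, in electronic energy, above the complex of the two partners.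

How much of their change in bond order have the two forming bonds made at the saddle point? The two forming bonds have made 32% of their change in bond order at the transition state, on average: by that measure (under 40% early, over 60% late) it is early; where it lies on the way, in per cent of the stretch, is another measure.

Along the path the bonds change in one stage. Towards the close of the stretch, what do C7-C2 and S6-N8 measure? Once 99% of the stretch of the path in which the bonds change lies behind, the electronic energy at B3LYP-D3(BJ)/def2-SVP in the gas phase has come to 12.4 kcal/mol below the complex of the two partners; C7-C2 measures 1.56 Å (bond order 0.94), S6-N8 measures 1.97 Å (0.84).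

From the point at 99% of that stretch the energy has 8.4 kcal/mol yet to fall to the minimum at the product end of the path. The optimised structures at the two ends give a -20.8 kcal/mol reaction energy at B3LYP-D3(BJ)/def2-SVP in the gas phase, in electronic energy, between the minima at the two ends of the path. This step's reaction energy is better taken from ωB97M-V/def2-TZVP, which on the same geometries gives -36.4 kcal/mol.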